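`O=[S:6]1(=O)[CH2:2][CH:3]=[CH:5][C@H:1]1F>>O=[S:6]=O.F/[CH:1]=[CH:5]/[CH:3]=[CH2:2]`

`O=[S:6]1(=O)[CH2:2][CH:3]=[CH:5][C@H:1]1c1ccc(Br)cc1>>O=[S:6]=O.Brc1ccc(/[CH:1]=[CH:5]/[CH:3]=[CH2:2])cc1`

One class holds both reactions shown: taken from left to right as drawn, either one is a cheletropic loss of sulfur dioxide from a 3-sulfolene to a diene.

Same in both the fluoro member and the 4-bromophenyl member: one molecule on the left-hand side, a five-membered ring of one sulfur and four carbons, and two molecules on the right-hand side, sulfur dioxide and an open-chain diene. Labels, left-hand side: the ring runs S6, C2, C3, C5, C1 and back to S6, with two oxygens on S6 and the ring double bond between C3 and C5. Right-hand side: S6 and its two oxygens make up the sulfur dioxide, and the chain C1, C5, C3, C2 makes up the diene.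

Bonds gone: C2-S6 and C1-S6 break. Bonds the right-hand side has new: C2-C3 rises to a double bond, and C5-C1 rises to a double bond. C3-C5 drops to a single bond.

The one changed group sits on C1. The fluoro member has a fluorine atom there; the 4-bromophenyl member has a benzene ring bonded to C1 through one ring carbon, with bromine on the opposite ring carbon. So the group stands directly on an atom whose bonds change, on each side: on the left-hand side C1 is bonded to S6, and on the right-hand side C1 is the substituted end of the diene.

Lower means further towards the negative; at 1.0 kcal/mol or less apart, two reaction energies are too close to call; at neither level is a structure relaxed again: reactants and products stand as optimised at B3LYP-D3(BJ)/def2-SVP; a reaction energy is, for both members, the difference between the separate, relaxed molecules of the two sides, left-hand side subtracted from right-hand side; what is compared throughout is the electronic reaction energy in the gas phase.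

The reaction energies at B3LYP/def2-SVP are -6.8 kcal/mol (the fluoro member) and -6.0 kcal/mol (the 4-bromophenyl member); the two differ by 0.8 kcal/mol: too close to call.

At B3LYP-D3(BJ)/def2-SVP, -0.1 kcal/mol is computed as the reaction energy of the fluoro member, 3.4 kcal/mol as that of the 4-bromophenyl member; the difference comes to 3.5 kcal/mol, and the lower value belongs to the fluoro member.

Run the 4-bromophenyl member's reaction forwards and the fluoro member's backwards, on paper: the energy of that exchange is the 4-bromophenyl member's reaction energy less the fluoro member's.

The fluoro member's reaction energy shifts by +6.7 kcal/mol between B3LYP/def2-SVP and B3LYP-D3(BJ)/def2-SVP; the 4-bromophenyl member's shifts by +9.4 kcal/mol; that takes the difference from +0.8 kcal/mol to +3.5 kcal/mol: a change of 2.7 kcal/mol.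

The count for this class covers 438 pairs built from 294 reactions: this change of level shifts a reaction energy by 7.8 kcal/mol and the difference within a pair by 0.4 kcal/mol, median sizes; in eight pairs out of ten the difference changes by at most 1.1 kcal/mol; a lower member can be named at B3LYP/def2-SVP in 334 pairs: at B3LYP-D3(BJ)/def2-SVP the same member is lower in 312, the other in none, and the call is too close in 22; this pair is one of the pairs counted for the class.

If a pair is a new one of this class, the difference at B3LYP/def2-SVP serves as the estimate at B3LYP-D3(BJ)/def2-SVP, to within 1.1 kcal/mol eight times out of ten; the ranking is kept in 312 of 334 ranked pairs; for a single reaction energy the median shift is 7.8 kcal/mol: at least twice a difference's 0.4 kcal/mol; whether either level is right in itself, these counts do not say.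

Carried over unchanged, this pair's difference would be off by 2.7 kcal/mol, outside the 1.1 kcal/mol allowed; at B3LYP/def2-SVP no lower member can be named, while at B3LYP-D3(BJ)/def2-SVP the fluoro member lies lower.

How often such an estimate holds was counted on some computed cases of the class; for further cases it may hold less often.

The reaction energies are better taken from ωB97M-V/def2-TZVP, which on the same geometries gives +11.2 kcal/mol for the fluoro member and +13.6 kcal/mol for the 4-bromophenyl member. In electronic energy the step for the fluoro member is therefore uphill, not downhill.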